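Before any bond has started to change, at the reactant end of the path, the molecule is a pyridine ring carrying an azide group. The whole step is written `Clc1ccc[c:4]([N:8]=[N+:3]=[N-:5])[n:2]1>>Clc1ccc[c:4]2[n:8][n:3][n:5][n:2]12`. The step drawn here, read from left to right, is an azide-tetrazole ring closure.

Take the left side atom by atom. The ring nitrogen is N2. The ring carbon C4 is bonded to N2 and carries the azide group, a chain of three nitrogens attached through N8, with N3 in the middle and N5 at the free end. As drawn, N3 has the formal positive charge and N5 the formal negative charge. On the other side of N2 stands a ring carbon that bears a chlorine atom, and the remaining three ring carbons each bear one hydrogen. So both ring neighbours of N2 carry a group: C4 has the azide and the other carbon has the chlorine. N2 itself has no group of its own.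

Now the right side. It has the same atoms in the same number: one molecule goes in, one molecule comes out, and all three azide nitrogens stay on board. One new bond forms, N2-N5, between the ring nitrogen and the free end of the azide chain. No bond breaks. C4-N8, a single bond as drawn on the left, gains double-bond character. N3-N5 stays in the chain, and on the right N5 is joined to N3 on one side and to N2 on the other. Walking round the new ring from N2, the atoms run C4, N8, N3, N5 and back to N2.

Seen as a whole, the product is two rings sharing an edge: the original six-membered ring and a new five-membered ring made of four nitrogens and one carbon. The product is drawn with no formal charges. The chlorine stands on the same carbon on both sides of the arrow, and on the right that carbon is bonded to N2, which now has three ring bonds: to C4, to the chlorine-bearing carbon and to N5. The three ring hydrogens stay where they are.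

At B3LYP-D3(BJ)/def2-SVP in the gas phase: electronic energies, counted from the minimum at the reactant end of the path; a bond's progress is the share made of its change in Wiberg bond order between the path's two ends. The barrier comes to 22.9 kcal/mol, the reaction energy to +6.8 kcal/mol. The saddle point in numbers: N2-N5 1.93 Å (bond order 0.48). At the saddle point the forming bond has come 40% of its way; its class, 382 steps computed alike, has a median of 36%, with eight of ten from 23% to 39%: this step lies at the upper edge of that span, within a point of its end. These steps split at their median reaction energy, +0.9 kcal/mol: the half with the lower reaction energies has its saddle points at a median of 25%, the other half at 38%: in this class the bonds have come less far at the saddle points of the steps with the lower reaction energies; this step is of the half with the higher reaction energies. Its class beside two others computed alike, in the order of their median reaction energies; each gives that median and the median of how far the bonds have come at the saddle points: 120 steps of the kind an epoxidation of an alkene by a peracid (the Prilezhaev reaction): -52.6 kcal/mol, 28%; 43 steps of the kind a 4 pi electrocyclic ring closure of a pentadienyl cation: -19.5 kcal/mol, 29%; this step's own class, 382 steps: +0.9 kcal/mol, 36%. A next step of this step's class has 13 points to allow for around the class's median: eight of ten or more of its steps keep within that; less far the lower that next step's reaction energy. At the more reliable ωB97M-V/def2-TZVP the median reaction energy for this step's class would be about -5 kcal/mol in place of +0.9 kcal/mol, so over half of the steps counted for it are downhill, not uphill.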